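Groups first, straight off the drawing `C[C:7](=[CH2:5])[CH-:2][N+:1]#[C:9]C(F)(F)F>>C[C:7]1=[CH:2][N:1]=[C:9](C(F)(F)F)[CH2:5]1`: C9 carries a trifluoromethyl group, C7 carries a methyl group, C5 has two hydrogens and C2 has one. Note for later: the trifluoromethyl group sits directly on one of the two carbons that end up joined, and the methyl group sits on the carbon next to the other one. The reactant is an open chain of five atoms, running C5, C7, C2, N1, C9. It is neutral overall, with a formal minus on C2 and a formal plus on N1. C5 is the methylene end of a carbon-carbon double bond to C7, and C2 links C7 to N1. At the other end of the chain, C9 is triple-bonded to N1. The product is a neutral five-membered ring. The two chain ends meet as C9-C5 forms, and that new bond is what closes the ring. In the same step C2-C7 rises to a double bond and C7-C5 drops to a single bond, which makes C5 a ring methylene between C7 and C9. C9 now has a double bond to N1, and the formal charges on C2 and N1 are gone.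

A card (a summary in numbers, counted over reactions of one class) of this reaction's class rests on 53 reactions that we have computed ourselves; each is, as drawn, a 1,5-electrocyclisation of a C-vinyl nitrile ylide; all of them start from a nitrile ylide with a prop-1-en-2-yl group on the carbanion carbon and a carbon group on the nitrile carbon, a C-vinyl nitrile ylide with methyl on the nitrile carbon and a group on the inner carbon of the vinyl group or a C-vinyl nitrile ylide with a para-substituted phenyl ring on the nitrile carbon. All energies here are electronic, at ωB97M-V/def2-TZVP//B3LYP-D3(BJ)/def2-SVP in the gas phase, and a barrier is measured from the minimum at the reactant end of the path. On the card the middle eight tenths of the barriers run from 9.1 kcal/mol to 10.8 kcal/mol, around a median of 9.9 kcal/mol. On its own members, one left out at a time, the card's estimate errs by 0.6 kcal/mol on the mean and stays within two kcal/mol for 100% of them. This reaction's own estimate, made without it, is 9.9 kcal/mol. This reaction's barrier from the calculation itself is 11.6 kcal/mol. Against the card's middle eight tenths this barrier lies over the span's upper end. Estimate and calculation lie 1.7 kcal/mol apart, the estimate too low; on the mean the card errs by 0.6 kcal/mol, so this miss is the larger. At the saddle point, eight of ten of the card's reactions show C9-C5 at 2.43 Å to 2.46 Å; estimate 2.45 Å, calculation 2.44 Å.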